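The forecaster saw the two drawn molecules, the product, the list of bonds that change, and the method to be used. It saw no energy, no distance and no bond order.

What do the structures themselves say? To give the molecules their names, partner A is `C[N:4]=[N+:6]=[N-:8]`, which bears N4, N6 and N8, and partner B is `CC(=O)O[CH:3]=[C:5](C)C`, which bears C3 and C5. In the product `CC(=O)O[C@@H:3]1[N:4](C)[N:6]=[N:8][C:5]1(C)C` a ring of five atoms is drawn, made of C3, N4, N6, N8 and C5. N4-C3 forms and N8-C5 forms. N4 carries a methyl group, C3 carries the acetoxy group and one hydrogen, and C5 carries two methyl groups.

Which contact did the forecaster put at the centre? The forecaster reasoned that the ester oxygen feeds electron density into the double bond and piles it up on C5. It reasoned that the azide takes up electrons most readily at N8. The N8-C5 contact should therefore be the tighter of the two at the saddle point, and N4-C3 was expected to stay the longer one. The forecaster thought that the two methyl groups on C5 would get in the way of N8 and limit that advance, so it expected a moderately uneven geometry.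

How high did the forecaster think the climb would be? The forecaster argued that the linear azide has to bend and that both molecules have to deform before bonding pays anything back. The oxygen on C3 was expected to ease the climb somewhat. The forecaster judged that the three substituents on the double bond would make it harder again. It reasoned that the starting complex would be weakly bound, and it counted its guess from there.

Where along the path would the saddle point lie? The forecaster pictured forming bonds that would still be long beside an azide that would already be bent, and it guessed a central transition state.

Now the optimised geometry. According to the calculation, the path runs in one stage, and the reacting atoms make a ring of five at the saddle point, which has a single imaginary frequency of 397i cm-1. At the carbon that bears the acetoxy group the structure shows an N4-C3 distance of 2.16 Å at the transition state. The forecast of 2.35 Å for N4-C3 came out 0.19 Å too long.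

The other contact joins the terminal nitrogen to the carbon with two methyl groups. There the saddle point has an N8-C5 distance of 2.12 Å. For this distance, the forecast of 2.10 Å for N8-C5 came out 0.02 Å too short, which counts as a hit.

Next the energy, which needs a convention: what follows is enthalpy at ωB97M-V/def2-TZVP on geometries from B3LYP-D3(BJ)/def2-SVP in the gas phase wherever nothing else is named, with each barrier counted from the complex of the two partners. The climb comes out as a barrier of 25.0 kcal/mol in enthalpy above the complex of the two partners at ωB97M-V/def2-TZVP//B3LYP-D3(BJ)/def2-SVP in the gas phase. On that height, the blind forecast of 23.0 kcal/mol for the barrier in enthalpy above the complex of the two partners at ωB97M-V/def2-TZVP//B3LYP-D3(BJ)/def2-SVP in the gas phase came out 2.0 kcal/mol too low, which counts as a hit.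

The remaining question is how far the bonding has come at the top. A word on the measures used: the bond orders are of Wiberg's kind, in the IAO basis and the charges are IAO charges, at B3LYP-D3(BJ)/def2-SVP. In the computed bond orders, N4-C3 has made 31% of its change in bond order at the transition state, and N8-C5 has made 37% of its change in bond order. The double bond of partner B stands at a C3-C5 bond order of 1.45. As to the place of the saddle point on the path, the blind forecast that the transition state would be central does not hold: the saddle point is early.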